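The reactant `C[N:7]1[C:2](=[O:5])[C:3](=O)[CH:1]=[C:6]1C(F)(F)F` is a five-membered ring of four carbons and one nitrogen. N7 carries a methyl group and has two ring neighbours: the carbonyl carbon C2 on one side and C6 on the other. C6 bears the trifluoromethyl group and is joined by a double bond to C1, the one ring carbon that carries a hydrogen. C3, a second carbonyl carbon, stands between C1 and C2, so the two carbonyl groups occupy adjacent ring positions and C2 lies between N7 and C3.

The products are `C/[N:7]=[C:6](/[CH:1]=[C:3]=O)C(F)(F)F`, an open chain, and `[C-:2]#[O+:5]`, carbon monoxide. Carbon monoxide is made up of C2 and its oxygen O5, so the ring has to give up this carbon. Two bonds must break for that, N7-C2 and C2-C3, and both of them end at C2. Read along the open chain, the atoms run from the methyl group through N7, C6 and C1 to C3 and its oxygen. Drawn this way, N7-C6 rises to a double bond, C3-C1 rises to a double bond, C1-C6 drops to a single bond, and C2-O5 rises to a triple bond. The trifluoromethyl group stays on C6 and the methyl group stays on N7.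

The structures leave several questions open. How high is the barrier to this loss of C2 and O5? Where on the path does the transition state lie? Do N7-C2 and C2-C3 change together or one after the other? How many stages does the path have?

To follow the path, one convention applies throughout: barriers are counted from the minimum at the reactant end of the path; unless something else is named they are given in electronic energy, in the gas phase, at B3LYP-D3(BJ)/def2-SVP. In addition, bond orders are Wiberg bond orders in the IAO basis and charges are IAO charges.

The place to start is the saddle point. In the calculation, the transition state comes at 54% of the stretch of the path in which the bonds change, and judged by how far the bond changes have come, the transition state is late. The atom to look at there is C2, held between N7 and C3: 54% into the stretch of the path in which the bonds change, the electronic energy at B3LYP-D3(BJ)/def2-SVP in the gas phase stands at 43.2 kcal/mol above the minimum at the reactant end of the path; N7-C2 is 2.08 Å long (bond order 0.32), C2-C3 is 2.24 Å long (0.26). The computed height of this saddle point is a 43.2 kcal/mol barrier in electronic energy above the minimum at the reactant end of the path at B3LYP-D3(BJ)/def2-SVP in the gas phase. Beside it stands a 42.3 kcal/mol barrier in electronic energy above the minimum at the reactant end of the path at ωB97M-V/def2-TZVP//B3LYP-D3(BJ)/def2-SVP in the gas phase.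

What of the timing of the two bonds at C2? Along the computed path, N7-C2 is half changed at 36% of the stretch of the path in which the bonds change, and C2-C3 is half changed at 41% of that stretch. As for the number of stages, the path has a single stage.

Beyond the saddle point, attention moves to the separation of C2 and O5 from the open chain. Towards the product end, the same two bonds at C2 are read once more: 98% into the stretch of the path in which the bonds change, the electronic energy at B3LYP-D3(BJ)/def2-SVP in the gas phase stands at 38.9 kcal/mol above the minimum at the reactant end of the path; N7-C2 is 2.50 Å long (bond order 0.11), C2-C3 is 2.80 Å long (0.03).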